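How far apart do two kinds of calculation put the barrier of this step: `CC(=O)N(C)[C@@]1(C)C[C@@H:4]2[CH:5]=[CH:2][C@H:9]1[N:1]=[N:6]2>>CC(=O)N(C)[C@@]1(C)C[CH:4]=[CH:5][CH:2]=[CH:9]1.[N:6]#[N:1]`?

Two bonds have to break, C4-N6 and N1-C9, and the drawing shows none forming. As drawn, from left to right, this step is a retro-Diels-Alder loss of dinitrogen from the bicyclic adduct of an azine and an alkene. The reactant is a bicycle with C4 and C9 as its bridgeheads, each bearing one hydrogen. Three bridges of two atoms join them and make three six-membered rings: N1 and N6, doubly bonded to each other; C5 and C2, also doubly bonded; and a saturated bridge of a methylene group and a quaternary carbon. The methylene group is attached to C4. The quaternary carbon is attached to C9 and carries a methyl group and the nitrogen of an amide, which itself bears a methyl group and an acetyl group. In the products, N6-N1 becomes the triple bond of free dinitrogen. The carbon part is a cyclohexadiene ring: C4-C5 rises to a double bond, C9-C2 rises to a double bond, and C2-C5 drops to a single bond.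

Geometries from B3LYP-D3(BJ)/def2-SVP; on them electronic energies in the gas phase, barriers from the reactant at its lowest located minimum. -1.6 kcal/mol: by so much this step's barrier moves from B3LYP-D3(BJ)/def2-SVP, 7.1 kcal/mol, to B3LYP-D3(BJ)/def2-TZVP, 5.5 kcal/mol. In its class, 376 steps computed alike, the same change comes to -1.3 kcal/mol in the median and to between -1.5 kcal/mol and -1.1 kcal/mol in eight of ten: this step lies under the lower end of that span. Take the barrier at B3LYP-D3(BJ)/def2-SVP of a next step computed alike and add the median of its class; the barrier at B3LYP-D3(BJ)/def2-TZVP should lie within 0.2 kcal/mol of that: of the steps counted, eight of ten or more bear that out. 1.6 kcal/mol is this step's miss with nothing added, 0.3 kcal/mol its miss with the median added (7.1 kcal/mol gives 5.8 kcal/mol, against 5.5 kcal/mol at B3LYP-D3(BJ)/def2-TZVP); the second is outside the allowance. This step is one of the 376 steps counted.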